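I start with the ring of five atoms in which the bonds change, and I read it from the reaction as drawn: `[CH:6]#[N+:3][NH-:7].c1ccc(/[CH:5]=[N:1]/C2CC2)cc1>>c1ccc([C@@H:5]2[NH:7][N:3]=[CH:6][N:1]2C2CC2)cc1`. Going round, I pass C6, N3, N7, C5 and N1. The step drawn here, read from left to right, is a 1,3-dipolar cycloaddition of a nitrile imine to an imine. Two bonds form: C6-N1 and N7-C5. The N1-C5 bond drops to a single bond. C6-N3 is drawn triple on the left and double on the right. Now the open questions. How high is the saddle point? What do I count as its height: which kind of energy, and from which zero?

I fix my convention here: energies are given in electronic energy at ωB97M-V/def2-TZVP//B3LYP-D3(BJ)/def2-SVP in the gas phase and a barrier is counted from the separated molecules, unless something else is named. My starting value is a 7.0 kcal/mol barrier in electronic energy above the separated molecules at ωB97M-V/def2-TZVP//B3LYP-D3(BJ)/def2-SVP in the gas phase.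

Now I walk through the kinds of energy, one at a time. The step carries an 8.4 kcal/mol barrier in electronic energy with zero-point energy above the separated molecules at ωB97M-V/def2-TZVP//B3LYP-D3(BJ)/def2-SVP in the gas phase. At B3LYP-D3(BJ)/def2-SVP in the gas phase, enthalpy in place of electronic energy moves the barrier, counted from the separated molecules, by 0.8 kcal/mol: the two values count as about the same. My enthalpy value is a 7.8 kcal/mol barrier in enthalpy above the separated molecules at ωB97M-V/def2-TZVP//B3LYP-D3(BJ)/def2-SVP in the gas phase. At B3LYP-D3(BJ)/def2-SVP in the gas phase, free energy (harmonic, 1 atm) in place of electronic energy raises the barrier, counted from the separated molecules, by 13.3 kcal/mol. The value I keep is a 20.3 kcal/mol barrier in free energy (harmonic, 1 atm) above the separated molecules at ωB97M-V/def2-TZVP//B3LYP-D3(BJ)/def2-SVP in the gas phase.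

The low modes are next. The treatment after Grimme gives each vibration an entropy between that of a harmonic oscillator and that of a free rotor, closer to the rotor the softer the vibration, while zero-point energy and enthalpy stay harmonic. Under this treatment I note a 20.7 kcal/mol barrier in free energy (low modes after Grimme, 1 atm) above the separated molecules at ωB97M-V/def2-TZVP//B3LYP-D3(BJ)/def2-SVP in the gas phase. The standard state is the next thing to change. For the low modes I write an 18.8 kcal/mol barrier in free energy (low modes after Grimme, 1 M) above the separated molecules at ωB97M-V/def2-TZVP//B3LYP-D3(BJ)/def2-SVP in the gas phase. For the harmonic treatment I write an 18.4 kcal/mol barrier in free energy (harmonic, 1 M) above the separated molecules at ωB97M-V/def2-TZVP//B3LYP-D3(BJ)/def2-SVP in the gas phase.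

Now the zero. Up to here I have counted from the separated molecules. The two partners also form a complex, and I move the zero there. The step now shows an 11.7 kcal/mol barrier in electronic energy above the complex of the two partners at ωB97M-V/def2-TZVP//B3LYP-D3(BJ)/def2-SVP in the gas phase. The same zero carries a 14.9 kcal/mol barrier in free energy (low modes after Grimme, 1 M) above the complex of the two partners at ωB97M-V/def2-TZVP//B3LYP-D3(BJ)/def2-SVP in the gas phase. How far apart do the two zeros lie? Counted from the complex of the two partners the barrier in electronic energy at B3LYP-D3(BJ)/def2-SVP in the gas phase is 6.6 kcal/mol higher than counted from the separated molecules. One caution: in a basis of this size each partner borrows the other's basis functions once the two are close, which lowers the complex and the transition state by a few kcal/mol against the separated molecules (basis-set superposition).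

Where does the step lead? The ring closes with a -46.1 kcal/mol reaction energy in electronic energy between the minima at the two ends of the path at B3LYP-D3(BJ)/def2-SVP in the gas phase. The step ends with a -54.3 kcal/mol reaction energy in electronic energy between the minima at the two ends of the path at ωB97M-V/def2-TZVP//B3LYP-D3(BJ)/def2-SVP in the gas phase.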